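I start with what is drawn. The reactant `C[N:8]1[C@H:3]([C:7]#[N:1])[C@@H:4]1C` is a ring of three atoms: N8, C3 and C4. N8 carries a methyl group. C4 carries a methyl group too. C3 carries the cyano group, with C7 joined to C3 and N1 at the outer end. The product `C[N:8]1[CH:3]=[C:7]=[N:1][C@@H:4]1C` is a ring of five atoms: N8, C3, C7, N1 and C4. I commit to the bookkeeping. C4-C3 breaks. C4-N1 forms. In the drawing C7 ends up doubly bonded on both sides, to C3 and to N1. The reacting atoms C4, C3, C7 and N1 make a ring of four atoms at the transition state.

Now the forecast made from the structures alone. The forecaster pictured the opening of the small ring as the easier part, since the cyano group should steady negative character on C3 once the ring opens. It reasoned that the methyl groups would help by donating. The closure was thought to be the harder part, because the cumulated unit should want to be nearly linear and would be forced into the new ring. The forecaster concluded that the breaking would come before the closing, and that the path would run in two stages. It reasoned that the product should lie above the reactant in energy, so the transition state would be late. For the barrier the forecaster expected the cost of the cleavage and the cost of the bent cumulene to pile up.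

Now I walk the path. I need conventions before any number. On energies: barriers are counted from the minimum at the reactant end of the path; unless something else is named they are given in electronic energy, in the gas phase, at B3LYP-D3(BJ)/def2-SVP. On bonding, the bond orders are of Wiberg's kind, in the IAO basis.

I look at the reactant end of the stretch, with my eye on the gap between C4 and N1 and on the ring bond: at 3% of the stretch of the path in which the bonds change the electronic energy at B3LYP-D3(BJ)/def2-SVP in the gas phase is 74.4 kcal/mol above the minimum at the reactant end of the path, with C4-N1 at 2.36 Å (bond order 0.04), C4-C3 at 1.61 Å (0.80). I note where the atoms stand there and move on.

Where is the top? The summit stands as a barrier in electronic energy above the minimum at the reactant end of the path at B3LYP-D3(BJ)/def2-SVP in the gas phase that comes to 97.9 kcal/mol. Beside it, a second treatment on the same geometry yields a barrier in electronic energy above the minimum at the reactant end of the path at ωB97M-V/def2-TZVP//B3LYP-D3(BJ)/def2-SVP in the gas phase that comes to 97.3 kcal/mol. On the height, the blind forecast of 44.0 kcal/mol for the barrier in electronic energy above the minimum at the reactant end of the path at B3LYP-D3(BJ)/def2-SVP in the gas phase lies 53.9 kcal/mol under the calculated value.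

Where along the stretch does that summit sit? The transition state comes at 53% of the stretch of the path in which the bonds change. Regarding its position: the blind forecast that the transition state would be late does not hold: judged by how far the bond changes have come, the transition state is central.

Which of the two bonds is the further changed there? C4-C3 is further along than C4-N1 at the transition state. I check the midpoints of each change. C4-C3 is half changed at 34% of the stretch of the path in which the bonds change, and C4-N1 is half changed at 59% of that stretch. As to the sequence, the blind forecast that C4-C3 would change before C4-N1 along the path holds: along the path C4-N1 lags behind C4-C3.

Does the path pause anywhere between the two events? The forecast that the path would run in two stages does not hold: the path runs in one stage.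

I finish at the product end, looking at the same two atom pairs in the new ring: at 98% of the stretch of the path in which the bonds change the electronic energy at B3LYP-D3(BJ)/def2-SVP in the gas phase is 77.3 kcal/mol above the minimum at the reactant end of the path, with C4-N1 at 1.52 Å (bond order 0.96), C4-C3 at 2.12 Å (0.03).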